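Notes to self on a nitrone plus enol ether ring closure. On seeing the structures, the forecaster thought of a cycloaddition in which both new bonds would close in a single event. The forecaster reasoned that the methoxy group would push electron density toward the terminal carbon of the alkene. It reasoned that the methylene carbon of the other molecule should be the end that accepts this density. From that the forecaster expected the carbon-carbon contact to be the tighter of the two at the saddle point, and it expected the carbon-oxygen contact to stay longer. The forecaster argued that positive character building on the inner alkene carbon would be steadied by its methoxy and methyl groups, so that closure there could wait. For the height of the climb, the forecaster reasoned that an unsubstituted methylene end and a donating alkene should keep the cost down, while the fully substituted alkene carbon would keep it from vanishing. With long forming bonds and a strong release of energy expected, the forecaster concluded that the saddle point should come early on the path.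

Now what can be read from the drawing. The whole step is `C=CC[N+:3](=[CH2:6])[O-:2].CO[C:8](C)=[CH2:1]>>C=CC[N:3]1[CH2:6][CH2:1][C@@:8](C)(OC)[O:2]1`. To fix the names: partner A is `C=CC[N+:3](=[CH2:6])[O-:2]`, which bears O2, N3 and C6, and partner B is `[CH2:1]=[C:8](C)OC`, which bears C1 and C8. C6-C1 forms and O2-C8 forms, and the product `C=CC[N:3]1[CH2:6][CH2:1][C@@:8](C)(OC)[O:2]1` holds a ring of five atoms, with nitrogen and oxygen as neighbours. C6-N3 drops to a single bond and C1-C8 drops to a single bond. The path treated is the exo one, and the reacting atoms form a ring of five atoms at the transition state. Endo and exo go by the alkene's methyl group here, and not by its ether group.

Geometry comes before energy. The optimised saddle point has C6-C1 measuring 2.15 Å at the transition state. On this carbon-carbon distance, the forecast of 2.17 Å for C6-C1 is 0.02 Å longer than the calculated value and counts as a hit. The other new contact is O2-C8 measuring 2.30 Å. The forecast of 2.42 Å for O2-C8 is 0.12 Å longer than the calculated value and counts as a hit. For reference, the finished ring shows C6-C1 measuring 1.54 Å at the product end of the path and O2-C8 measuring 1.44 Å.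

How much does it cost to get there? A convention to remember: what follows is electronic energy at M06-2X/def2-TZVP on geometries from B3LYP-D3(BJ)/def2-SVP in the gas phase wherever nothing else is named, with each barrier counted from the separated molecules. Splitting the cost by molecule, the calculation finds an electronic distortion energy of partner A of 14.4 kcal/mol at B3LYP-D3(BJ)/def2-SVP in the gas phase. Beside it stands an electronic distortion energy of partner B of 12.2 kcal/mol at B3LYP-D3(BJ)/def2-SVP in the gas phase. Set against these is an electronic interaction energy of -20.2 kcal/mol between the two distorted partners at the transition state at B3LYP-D3(BJ)/def2-SVP in the gas phase. The other end of the path lies at a -37.0 kcal/mol reaction energy in electronic energy between the separate, relaxed molecules of the two sides at M06-2X/def2-TZVP//B3LYP-D3(BJ)/def2-SVP in the gas phase. A second functional for comparison yields a barrier in electronic energy above the separated molecules at ωB97M-V/def2-TZVP//B3LYP-D3(BJ)/def2-SVP in the gas phase that comes to 12.8 kcal/mol. The number I want to keep is a barrier in electronic energy above the separated molecules at M06-2X/def2-TZVP//B3LYP-D3(BJ)/def2-SVP in the gas phase that comes to 13.5 kcal/mol. The blind forecast of 12.5 kcal/mol for the barrier in electronic energy above the separated molecules at M06-2X/def2-TZVP//B3LYP-D3(BJ)/def2-SVP in the gas phase lies 1.0 kcal/mol under the calculated value and counts as a hit.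

What remains is how far the bonds have come at the saddle point. A note on definitions: bond orders are Wiberg bond orders in the IAO basis and charges are IAO charges, at B3LYP-D3(BJ)/def2-SVP. In bond order terms, C6-C1 stands at 41% of its change in bond order at the transition state, and O2-C8 stands at 26% of its change in bond order. Over both, on average the two forming bonds stand at 33% of their change in bond order. As for the place of the saddle point on the path, the blind forecast that the transition state would be early holds: this is an early transition state.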